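`C[C:6]#[N+:8][N-:5]c1ccccc1.CO[C:7]#[CH:2]`

Which molecules meet in this step, and which bonds between the labelled atoms change from the reactant side to the product side?

A methyl group sits on C6 and a phenyl group on N5 of the nitrile imine `C[C:6]#[N+:8][N-:5]c1ccccc1`, and a methoxy group sits on C7 of the alkyne `CO[C:7]#[CH:2]`, whose other alkyne carbon, C2, bears one hydrogen. The product side holds one molecule, `CO[c:7]1[n:5](-c2ccccc2)[n:8][c:6](C)[cH:2]1`. As drawn, from left to right, this step is a 1,3-dipolar cycloaddition of a nitrile imine to an alkyne.

The nitrile imine is a neutral molecule drawn with separated charges: N8 carries the formal plus charge and N5 the formal minus charge, while C6 and N8 share a triple bond. The reacting chain there runs C6, N8, N5, and its two ends are C6 and N5. The alkyne brings C7 and C2, joined by a triple bond. Two bonds form. C6-C2 is a new bond, and it joins the methyl-bearing carbon to the hydrogen-bearing alkyne carbon. N5-C7 is a new bond, and it joins the phenyl-bearing nitrogen to the methoxy-bearing carbon. In a Kekulé drawing of the product, C6-N8 drops to a double bond and C2-C7 drops to a double bond, each from the triple bond of its reactant. The formal charges of N5 and N8 are absent from the product. The product holds a five-membered ring with two adjacent nitrogen atoms.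

Throughout this class two molecules become one; the two reaction energies told here are taken between the separate, relaxed molecules of the two sides, as the product side's energy less the reactant side's; a single level serves throughout, B3LYP-D3(BJ)/def2-SVP in the gas phase, for geometries and harmonic frequencies too. A correction of +5.9 kcal/mol leads from this step's reaction energy of -113.8 kcal/mol in electronic energy to -107.9 kcal/mol with zero-point energy. The correction is a change in zero-point energy, the energy that every vibration keeps even at absolute zero: two molecules end as one, so free motion has turned into further vibrations, and the product side holds more zero-point energy. Taking every class together, over 22,029 computed steps in which two molecules become one, none larger than 28 non-hydrogen atoms, the median correction is +4.5 kcal/mol, four in five from +3.4 kcal/mol to +5.6 kcal/mol; a step of an unknown class can go by this: add 4.5 kcal/mol to its electronic reaction energy, give or take 1.1 kcal/mol. That count is mostly of cycloadditions, though, and a whole class of any kind can lie outside its margin. +5.8 kcal/mol is the median correction of 384 counted steps of this one class; four in five of them lie from +5.3 kcal/mol to +7.0 kcal/mol; the step told here stands inside that range. The class's rule gives a further step's reaction energy with zero-point energy as its electronic reaction energy plus 5.8 kcal/mol, give or take 1.2 kcal/mol, that range's farthest reach from its median; the two margins come from how far the corrections scatter; the error of the level itself is in neither. Here the rule by the count of molecules yields -109.3 kcal/mol and the calculation -107.9 kcal/mol: a gap of 1.4 kcal/mol, outside that rule's margin of 1.1 kcal/mol. The class's rule, worked likewise: -113.8 kcal/mol plus 5.8 kcal/mol gives -108.0 kcal/mol, 0.1 kcal/mol from the computed -107.9 kcal/mol, inside the class's margin of 1.2 kcal/mol; on this step the class's rule is the closer of the two.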